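The bonds to be made, and the double bonds to be reduced to single ones, can be read from the atom labels of `C[C:6](C#N)=[N+:8]=[N-:1].C[C:2](C)=[N:3]C(F)(F)F>>C[C@@:6]1(C#N)[N:8]=[N:1][N:3](C(F)(F)F)[C:2]1(C)C`. The step drawn here, read from left to right, is a 1,3-dipolar cycloaddition of a diazo compound to an imine. Two bonds form, C6-C2 and N1-N3. C6-N8 drops to a single bond, and C2-N3 drops to a single bond. The left side holds two separate molecules. One is the diazo compound `C[C:6](C#N)=[N+:8]=[N-:1]`: its carbon C6 carries a methyl group and a cyano group, N8 bears a formal positive charge, and the terminal N1 bears a formal negative charge. The other is the imine `C[C:2](C)=[N:3]C(F)(F)F`: its carbon C2 carries two methyl groups, and N3 carries a trifluoromethyl group. The right side holds one molecule, `C[C:2]1(C)[N:3](C(F)(F)F)[N:1]=[N:8][C@@:6]1(C)C#N`, with a five-membered ring made of C6, N8, N1, N3 and C2, three of whose atoms are nitrogen, and with no formal charges. In this ring N3 has single bonds to C2, to N1 and to the carbon of the trifluoromethyl group. C6 is bonded to four different groups and is drawn with one defined configuration, whereas C2, with its two methyl groups, is no stereocentre. Both levels are run on one set of geometries, from B3LYP-D3(BJ)/def2-SVP; each reaction energy is taken between the separate, relaxed molecules of the two sides; the comparison is of electronic energies in the gas phase. For this step the calculation gives a reaction energy of -15.7 kcal/mol at B3LYP-D3(BJ)/def2-SVP and of -20.3 kcal/mol at ωB97M-V/def2-TZVP: the reaction energy shifts by -4.6 kcal/mol. Over 68 counted steps of this class, the same change of level shifts the reaction energy by -2.1 kcal/mol in the median, by -3.3 kcal/mol to -1.1 kcal/mol in eight of ten; among those counted, this step lies under that span. For a further step of this class, the estimate of the reaction energy at ωB97M-V/def2-TZVP is the value at B3LYP-D3(BJ)/def2-SVP less 2.1 kcal/mol, allowing 1.2 kcal/mol, that span's farthest reach from its median; such a margin covers the move from one level to the other and says nothing of the error left at the second. Worked on this step, -15.7 kcal/mol less 2.1 kcal/mol makes -17.8 kcal/mol; at ωB97M-V/def2-TZVP the calculation gives -20.3 kcal/mol, a gap of 2.5 kcal/mol, outside the margin.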